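What is the barrier of the step `Fc1ccccc1[C:3]#[N+:5][S-:2].CS[C:9]#[C:4]C>>CS[c:9]1[s:2][n:5][c:3](-c2ccccc2F)[c:4]1C`, and on what does its quoted value depend?

In `Fc1ccccc1[C:3]#[N+:5][S-:2]`, C3 carries the ortho-fluorophenyl ring and is triply bonded to N5, and N5 bears S2. N5 has a formal plus charge and S2 a formal minus charge. In `C[C:4]#[C:9]SC`, the triple bond C4-C9 has a methyl group on C4 and a methylthio group on C9. The product `CS[c:9]1[s:2][n:5][c:3](-c2ccccc2F)[c:4]1C` holds a five-membered ring. In it, C9 keeps the methylthio group, C4 the methyl group and C3 the fluorophenyl ring, and S2 stays on N5. Two bonds form: C3-C4 and S2-C9.

As drawn, from left to right, this step is a 1,3-dipolar cycloaddition of a nitrile sulfide to an alkyne.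

What can one expect from these structures alone? The forecaster reasoned that the dipole was reactive and high in energy, with a small frontier-orbital gap to the alkyne. The forecaster judged that the sulfur donor made this alkyne a good partner, so it expected the climb to be easy. The forecaster also reasoned that two pi bonds would be traded for two sigma bonds. It thought that the unstable dipole would be consumed and an aromatic ring gained, so the reaction should release a great deal of energy.

The height of the barrier needs a convention first, and here unless something else is named, an energy here is an electronic energy at ωB97M-V/def2-TZVP on geometries from B3LYP-D3(BJ)/def2-SVP in the gas phase, and a barrier is counted from the separated molecules. The calculation gives a barrier of 12.8 kcal/mol in electronic energy above the separated molecules at ωB97M-V/def2-TZVP//B3LYP-D3(BJ)/def2-SVP in the gas phase. For the height of the climb, the blind forecast of 13.0 kcal/mol for the barrier in electronic energy above the separated molecules at ωB97M-V/def2-TZVP//B3LYP-D3(BJ)/def2-SVP in the gas phase was 0.2 kcal/mol too high, which counts as a hit.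

That figure has a zero, and the zero can be moved. The two partners also form a complex, a minimum at the reactant end of the path. That minimum gives the saddle point a barrier of 20.5 kcal/mol in electronic energy above the complex of the two partners at ωB97M-V/def2-TZVP//B3LYP-D3(BJ)/def2-SVP in the gas phase. The same comparison can be made on the geometries' own method. Counted from the complex of the two partners the barrier in electronic energy at B3LYP-D3(BJ)/def2-SVP in the gas phase is 10.4 kcal/mol higher than counted from the separated molecules. Keep basis-set superposition in mind: with a double-zeta basis, partners that sit close use each other's basis functions, so the complex and the saddle point both come out a few kcal/mol too low relative to the separated molecules.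

The next thing to vary is the level of theory, with the structures held fixed. With the saddle point and the minima on both sides kept as optimised at B3LYP-D3(BJ)/def2-SVP, the barrier in electronic energy above the separated molecules in the gas phase comes to 8.8 kcal/mol at B3LYP-D3(BJ)/def2-SVP, 11.5 kcal/mol at B3LYP-D3(BJ)/def2-TZVP, 13.4 kcal/mol at M06-2X/6-31G(d), 15.0 kcal/mol at ωB97X-D/6-311+G(d,p) and 12.8 kcal/mol at ωB97M-V/def2-TZVP. Each method can also be set beside the starting one. Set against B3LYP-D3(BJ)/def2-SVP, B3LYP-D3(BJ)/def2-TZVP//B3LYP-D3(BJ)/def2-SVP raises the barrier, counted from the separated molecules, by 2.7 kcal/mol, both in electronic energy in the gas phase. Set against B3LYP-D3(BJ)/def2-SVP, M06-2X/6-31G(d)//B3LYP-D3(BJ)/def2-SVP raises the barrier, counted from the separated molecules, by 4.6 kcal/mol, both in electronic energy in the gas phase. Set against B3LYP-D3(BJ)/def2-SVP, ωB97X-D/6-311+G(d,p)//B3LYP-D3(BJ)/def2-SVP raises the barrier, counted from the separated molecules, by 6.1 kcal/mol, both in electronic energy in the gas phase.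

A continuum around the molecules comes last. Going from the gas phase to a conductor-like polarizable continuum model of acetonitrile at B3LYP-D3(BJ)/def2-SVP, in electronic energy, raises the barrier, counted from the separated molecules, by 1.8 kcal/mol. Going from the gas phase to the SMD (solvation model based on density) continuum model of acetonitrile at B3LYP-D3(BJ)/def2-SVP, in electronic energy, raises the barrier, counted from the separated molecules, by 2.6 kcal/mol. Going from the gas phase to the SMD (solvation model based on density) continuum model of toluene at B3LYP-D3(BJ)/def2-SVP, in electronic energy, raises the barrier, counted from the separated molecules, by 2.4 kcal/mol.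

Now for where the step leads. The path ends with a -77.4 kcal/mol reaction energy in electronic energy between the minima at the two ends of the path at ωB97M-V/def2-TZVP//B3LYP-D3(BJ)/def2-SVP in the gas phase. The starting method shows a -67.6 kcal/mol reaction energy in electronic energy between the minima at the two ends of the path at B3LYP-D3(BJ)/def2-SVP in the gas phase. The two sides show a -85.1 kcal/mol reaction energy in electronic energy between the separate, relaxed molecules of the two sides at ωB97M-V/def2-TZVP//B3LYP-D3(BJ)/def2-SVP in the gas phase. The blind forecast of -62.0 kcal/mol for the reaction energy in electronic energy between the separate, relaxed molecules of the two sides at ωB97M-V/def2-TZVP//B3LYP-D3(BJ)/def2-SVP in the gas phase was 23.1 kcal/mol too high.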